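Look with me at the drawing of `C[C@@:8]1(c2ccc(C(F)(F)F)cc2)[CH:7]=[CH:9][CH2:1][S:6]1(=O)=O`. What sits on the reacting atoms? C8 is a quaternary carbon: it carries a methyl group and an aryl ring with a para trifluoromethyl group, and it is bonded to S6 and to C7. S6 carries two oxygens and is bonded to C1, a methylene carbon. C7 and C9 each hold one hydrogen and share the double bond of the ring. Counted round, the ring has five members.

What has to change? C8-S6 breaks and C1-S6 breaks. The sulfur leaves with its two oxygens as sulfur dioxide, `O=S=O`. C8-C7 rises to a double bond, C9-C1 rises to a double bond, and C7-C9 drops to a single bond, which leaves a diene.

Where, then, is the fork? Both paths change the very same bonds, and you tell them apart by the geometry of the new double bond. On the Z-alkene path the aryl ring ends up cis to C9 across C8-C7, in `C=C/C=C(/C)c1ccc(C(F)(F)F)cc1`. On the E-alkene path the methyl group takes that place, in `C=C/C=C(\C)c1ccc(C(F)(F)F)cc1`.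

So what would separate them? From the structures, one would expect the sense of rotation at C8 to fix the outcome as the sulfur departs. The forecaster reasoned that one group on C8 would have to swing inward toward C9 and that the other would swing outward. An inward aryl ring on the Z-alkene path would press its ortho hydrogens into the interior of the forming diene. On the E-alkene path the smaller methyl group would turn inward. The forecaster assumed that the trifluoromethyl group would affect both paths alike. The forecaster thought that the choice between inward and outward would govern the difference. The forecaster expected that the E-alkene path would have the lower barrier.

The level is ωB97M-V/def2-TZVP//B3LYP-D3(BJ)/def2-SVP in the gas phase and the energies are given in electronic energy, unless something else is named; a barrier is counted from the reactant at its lowest located minimum.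

Now the barriers. The blind forecast that the E-alkene path would have the lower barrier does not hold: the barrier in electronic energy above the reactant at its lowest located minimum at ωB97M-V/def2-TZVP//B3LYP-D3(BJ)/def2-SVP in the gas phase on the Z-alkene path, 32.1 kcal/mol, and that on the E-alkene path, 32.5 kcal/mol, are about the same.

One convention for what comes next: by bond order is meant the Wiberg bond order in the IAO basis, by charge the IAO charge, at B3LYP-D3(BJ)/def2-SVP.

Let us walk to the saddle point of each path and measure the two carbon-sulfur bonds there. What do you find on the Z-alkene path? C1-S6 at the Z-alkene transition state, 2.24 Å, is shorter than C8-S6, 2.48 Å. And on the E-alkene path? C1-S6 at the E-alkene transition state, 2.28 Å, is shorter than C8-S6, 2.45 Å.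

How far apart do the two saddle points lie in energy? The barrier in electronic energy above the reactant at its lowest located minimum at ωB97M-V/def2-TZVP//B3LYP-D3(BJ)/def2-SVP in the gas phase of the E-alkene path and that of the Z-alkene path lie 0.4 kcal/mol apart, which counts as about the same. What does that leave you with? The Z-alkene path and the E-alkene path lie too close to name a winner.

Now set the two saddle points side by side, one question at a time. What about the bond to C1? C1-S6 at the E-alkene transition state, 2.28 Å, is longer than that bond at the Z-alkene transition state, 2.24 Å. Where do the saddle points stand on the way from reactant to products? The transition state is central in both paths. And the charges on the atoms around the two breaking bonds? The two paths are about the same in the charge on C8, the charge on C1 and the charge on S6, all at the transition state.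

What about the two sides of the reaction, products against reactant? The reaction energy in electronic energy between the separate, relaxed molecules of the two sides at ωB97M-V/def2-TZVP//B3LYP-D3(BJ)/def2-SVP in the gas phase on the Z-alkene path, 13.8 kcal/mol, and that on the E-alkene path, 13.9 kcal/mol, are about the same. Finally, a second pair of barriers for you to set beside the first: the barrier in electronic energy above the reactant at its lowest located minimum at B3LYP-D3(BJ)/def2-SVP in the gas phase on the Z-alkene path, 18.2 kcal/mol, and that on the E-alkene path, 18.0 kcal/mol, are about the same.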